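I start at the reactant end of the path, where no bond has started to change yet, and the whole step as drawn is `CN(C)C(=O)[CH2:6][C:7](=O)[CH:8]=[N+:9]=[N-:1]>>CN(C)C(=O)[CH2:6][CH:8]=[C:7]=O.[N:9]#[N:1]`. As drawn, from left to right, this step is a Wolff rearrangement.

Reading the reactant along its chain: there is a dimethylamide group, its nitrogen carrying two methyl groups and its carbonyl carbon joined to the methylene carbon C6. C6 is bonded to C7, a ketone carbon that carries its oxygen. C7 is bonded to C8, which carries one hydrogen and the diazo group, with N9 attached to C8 and N1 at the end. As drawn, N9 bears the plus charge and N1 the minus charge, and the molecule as a whole is neutral.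

Now the groups at the reacting atoms, one atom at a time. C6 has two hydrogens and the amide carbonyl carbon. C7 has its oxygen and no hydrogen. C8 has its one hydrogen and the two diazo nitrogens. The amide nitrogen and its two methyl groups sit one atom further out from C6.

The right-hand side has two molecules: the ketene `CN(C)C(=O)[CH2:6][CH:8]=[C:7]=O` and dinitrogen, `[N:9]#[N:1]`. Comparing the labels across the arrow gives the bond changes. C6-C8 forms and C6-C7 breaks, so C6 moves from C7 to C8 and takes the amide group with it. C8-N9, drawn double in the reactant, breaks as well, and N9 and N1 depart as a neutral molecule with no formal charges. That makes one bond forming and two breaking. C7-C8 rises to a double bond. N9-N1, drawn double in the reactant, ends up as the triple bond of dinitrogen. The oxygen stays on C7, and C8 keeps its hydrogen.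

The chain has been reordered. C7 was an inner carbon, and in the ketene it is the carbon next to the chain's end, carrying only the oxygen and C8. The chain now reads amide carbonyl carbon, C6, C8, C7, oxygen.

The questions for the path: how far have C6-C8, C6-C7 and C8-N9 come at the saddle point, and where does this step stand among its class?

How far a bond has come means the share that it has made of its change in Wiberg bond order between the path's two ends; energies are electronic, at B3LYP-D3(BJ)/def2-SVP, in the gas phase, counted from the minimum at the reactant end of the path. This step's barrier is 44.8 kcal/mol and its reaction energy -20.1 kcal/mol. The saddle point has C6-C8 at 2.20 Å (bond order 0.19), C6-C7 at 1.60 Å (bond order 0.79) and C8-N9 at 2.22 Å (bond order 0.20). At the saddle point the three forming and breaking bonds have come 41% of their way on the mean; its class, 90 steps computed alike, has a median of 40%, with eight of ten from 39% to 41%: this step lies at the upper edge of that span. These steps split at their median reaction energy, -23.2 kcal/mol: the more downhill half has its saddle points at a median of 40%, the other half at 40%: in this class the two halves do not part clearly; this step is of the less downhill half. Three classes computed alike, in the order of their median reaction energies, each with that median and with the median of how far the bonds have come at its saddle points: a 1,3-dipolar cycloaddition of a sulfine (a thiocarbonyl oxide) to an alkyne, 405 steps: -57.5 kcal/mol, 30%; this step's class, 90 steps: -23.2 kcal/mol, 40%; a [1,5]-sigmatropic shift of a silyl group around a cyclopentadiene ring, 152 steps: +1.4 kcal/mol, 51%. This step's barrier is better taken from ωB97M-V/def2-TZVP, which on the same geometries gives 34.4 kcal/mol. For steps of this kind ωB97M-V/def2-TZVP puts the reaction energy about 10 kcal/mol lower than B3LYP-D3(BJ)/def2-SVP does, which would make it about -30 kcal/mol for this step. At ωB97M-V/def2-TZVP the median reaction energy for this step's class would be about -33 kcal/mol in place of -23.2 kcal/mol. At ωB97M-V/def2-TZVP the median reaction energy for the 1,3-dipolar cycloaddition of a sulfine to an alkyne would be about -50 kcal/mol in place of -57.5 kcal/mol.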